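What can be read off the drawing before any number is asked for? The reactant `C/[C:2](=[N:6]\N)[N:5](O)[CH3:1]` has a central carbon, C2, that bears a methyl group of its own and two nitrogens. N5 is singly bonded to C2 and carries a hydroxyl group and the methyl carbon C1. N6 is doubly bonded to C2 and carries an amino group. In the product `C/[C:2]([N:6](N)[CH3:1])=[N:5]/O` the methyl carbon C1 sits on N6, beside the amino group, and N5 keeps only its hydroxyl group.

Which bonds must change between the two drawings? C1-N5 breaks and C1-N6 forms. N5-C2 rises to a double bond. C2-N6 drops to a single bond. The atoms C1, N5, C2 and N6 make a ring of four atoms at the transition state.

What would one say without a computer? The forecaster reasoned that a methyl group has no lone pair and no pi system to support a bridged arrangement. It reasoned that the methyl carbon would hang between the nitrogens on two weak partial bonds inside a small ring, so the barrier should lie in the upper range for shifts of this kind. The forecaster judged the hydroxyl and amino groups to give scant help. It thought that one nitrogen gives up imine character as the other takes it on, so the electronic demand should be balanced. The forecaster judged the two sides to be near each other in energy and expected a symmetric transition state, with both partial bonds stretched and equally far along.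

How long are the two partial bonds at the saddle point? The calculation gives this comparison: C1-N5 at the transition state, 2.14 Å, is shorter than C1-N6, 2.19 Å. On the forming bond: the blind forecast of 2.02 Å for C1-N6 at the transition state is 0.17 Å shorter than the calculated value. On the breaking bond: the forecast of 2.05 Å for C1-N5 is 0.09 Å shorter than the calculated value and counts as a hit.

Lengths alone do not say how far a bond has come, and a definition is needed here: by bond order is meant the Wiberg bond order in the IAO basis, by charge the IAO charge, at B3LYP-D3(BJ)/def2-SVP on the data set's geometries. The calculation gives a bond order of 0.41 for C1-N6 at the transition state and a bond order of 0.41 for C1-N5. What share of its own change has each bond made? On that question: C1-N6 stands at 40% of its change in bond order, and C1-N5 stands at 59% of its change in bond order. On the two changing bonds: the blind forecast that the two bonds would be equally far along at the transition state does not hold: C1-N5 is further along than C1-N6 at the transition state. What of the two bonds inside the frame? There the calculation gives a bond order of 1.43 for N5-C2 at the transition state and a bond order of 1.43 for C2-N6. On where the saddle point stands between the two sides: the two forming and breaking bonds have made 49% of their change in bond order on average, and the saddle point is central.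

Only now the energies, and a sceptic asks whose they are and how they are counted. The saddle point and the energies, at B3LYP-D3/TZVP, come from the RGD1 data set, which assigned the saddle point to this reaction with a trained classifier and reports no path followed from it at a DFT level; ours, on the data set's geometries, are the bond orders and charges, at B3LYP-D3(BJ)/def2-SVP. As for the convention, energies are given in electronic energy at B3LYP-D3/TZVP in the gas phase, unless something else is named, and a barrier is counted from the reactant as the data set optimised it on its own.

How high is the climb? The calculation gives a 62.9 kcal/mol barrier in electronic energy at B3LYP-D3/TZVP in the gas phase (above the reactant as the data set optimised it on its own). On the barrier: the blind forecast of 60.0 kcal/mol for the barrier in electronic energy at B3LYP-D3/TZVP in the gas phase (above the reactant as the data set optimised it on its own) lies 2.9 kcal/mol under the calculated value. How do the two sides compare? The calculation gives a -2.7 kcal/mol reaction energy in electronic energy at B3LYP-D3/TZVP in the gas phase (between the molecules of the two sides, each as the data set optimised it on its own). For the way back the calculation gives a 65.6 kcal/mol reverse barrier in electronic energy at B3LYP-D3/TZVP in the gas phase (above the product as the data set optimised it on its own).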